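Two bonds have to form in `Cl[C:6]#[N+:7][N-:8]c1ccccc1.c1cc([C:1]#[CH:9])co1>>Cl[c:6]1[n:7][n:8](-c2ccccc2)[c:1](-c2ccoc2)[cH:9]1`: C6-C9, which ties the chlorine-bearing carbon of one molecule to the hydrogen-bearing alkyne carbon of the other, and N8-C1, which ties the far nitrogen of that same molecule to the alkyne carbon on the furan. No bond has to break outright. The chlorine-bearing molecule is an open chain of three reacting atoms. C6 carries the chlorine and is drawn with a triple bond to N7; N7 carries no group and has a formal positive charge; N8 has a formal negative charge and carries a phenyl ring. The other molecule is a furan, a ring of five atoms with one oxygen, and it has an ethynyl group on a ring carbon one atom removed from that oxygen. In that ethynyl group, C1 is the carbon attached to the furan and C9 is the end carbon, with its one hydrogen. As the new bonds form, C6-N7 drops to a double bond, and the triple bond C9-C1 drops to a double bond too. The product has a new ring of five atoms, made of C6, N7, N8, C1 and C9, and the formal charges on N7 and N8 are gone.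

This reaction's class has a card (a summary in numbers, counted over reactions of one class), which rests on 31 reactions of our own computing; each is, as drawn, a 1,3-dipolar cycloaddition of a nitrile imine to an alkyne; without exception they pair a nitrile imine with a terminal alkyne; where a reaction has more than one path, the card counts the one that bonds the substituted carbon of the alkyne to the nitrogen end of the dipole; their size: 17 to 23 non-hydrogen atoms in all. At ωB97M-V/def2-TZVP//B3LYP-D3(BJ)/def2-SVP in the gas phase, all energies are electronic; a barrier counts from the separated molecules. The card's median barrier is 3.2 kcal/mol, and eight of ten of its barriers lie between 1.7 kcal/mol and 7.0 kcal/mol. Tried on its own members, each left out in turn, the median of the others misses the calculated barrier by 2.1 kcal/mol on the mean; 55% of these estimates lie within two kcal/mol. The estimate for this reaction is 3.5 kcal/mol: the median of the members beside it. This reaction's barrier from the calculation itself is 3.1 kcal/mol. This barrier lies inside the span in which eight of ten of the card's barriers lie. The estimate is 0.4 kcal/mol too high; this miss is smaller than the card's mean error, 2.1 kcal/mol. At the saddle point, C6-C9 measures 2.26 Å to 2.34 Å in eight of ten of the card's reactions, 2.30 Å by the card's estimate and 2.36 Å in the calculation; N8-C1 measures 2.55 Å to 2.81 Å in eight of ten of the card's reactions, 2.67 Å by the card's estimate and 2.75 Å in the calculation.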